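Look at what sits on the reacting atoms in `N#Cc1ccc([N:2]=[N+:8]=[N-:6])cc1.C[C:4]#[C:3]C(F)F>>C[c:4]1[n:6][n:8][n:2](-c2ccc(C#N)cc2)[c:3]1C(F)F`. N2 is the azide nitrogen that carries the aryl ring, and that ring has a cyano group para to N2. N8 stands in the middle of the azide chain, and N6 stands at its free end. On the alkyne, C3 carries a difluoromethyl group and C4 carries a methyl group. What must change between the two drawings? Two bonds form, N2-C3 and N6-C4, and the product has a ring of five atoms: N2, N8, N6, C4 and C3.

The step drawn here, read from left to right, is a 1,3-dipolar cycloaddition of an azide to an alkyne.

Where was the geometry found? The saddle point of this step and the minima on both sides were optimised at B3LYP-D3(BJ)/def2-SVP, and every other level you meet in this case is a single point on those geometries. That leaves you with open questions. How high is the barrier at the geometry's own level? What does each other level give, and how far does it stand from that reference?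

Energies are given in electronic energy at B3LYP-D3(BJ)/def2-SVP in the gas phase and a barrier is counted from the complex of the two partners, unless something else is named.

So, how high? The calculation gives a barrier that comes to 20.8 kcal/mol in electronic energy above the complex of the two partners at B3LYP-D3(BJ)/def2-SVP in the gas phase. Beside it stands a -60.3 kcal/mol reaction energy in electronic energy between the minima at the two ends of the path at B3LYP-D3(BJ)/def2-SVP in the gas phase.

Now go through the names in turn, and start with B3LYP/def2-SVP, which has no dispersion term. What do you get? Here the step has a barrier that comes to 20.8 kcal/mol in electronic energy above the complex of the two partners at B3LYP/def2-SVP//B3LYP-D3(BJ)/def2-SVP in the gas phase. Its companion is a -59.5 kcal/mol reaction energy in electronic energy between the minima at the two ends of the path at B3LYP/def2-SVP//B3LYP-D3(BJ)/def2-SVP in the gas phase. And the dispersion term itself? At B3LYP-D3(BJ)/def2-SVP, in electronic energy, the D3(BJ) dispersion term moves the barrier, counted from the complex of the two partners, by 0.0 kcal/mol: the two values count as about the same.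

Next, change the basis set and look at B3LYP/6-31G(d). The step now shows a barrier that comes to 18.9 kcal/mol in electronic energy above the complex of the two partners at B3LYP/6-31G(d)//B3LYP-D3(BJ)/def2-SVP in the gas phase. With it comes a -61.7 kcal/mol reaction energy in electronic energy between the minima at the two ends of the path at B3LYP/6-31G(d)//B3LYP-D3(BJ)/def2-SVP in the gas phase. How far is that from the reference? With B3LYP-D3(BJ)/def2-SVP as the reference, B3LYP/6-31G(d)//B3LYP-D3(BJ)/def2-SVP gives a barrier, counted from the complex of the two partners, that is 1.9 kcal/mol lower, in electronic energy in the gas phase.

What about B3LYP-D3(BJ)/def2-TZVP, where the dispersion term is back on a different basis set? You find a barrier that comes to 22.4 kcal/mol in electronic energy above the complex of the two partners at B3LYP-D3(BJ)/def2-TZVP//B3LYP-D3(BJ)/def2-SVP in the gas phase. Next to it stands a -54.0 kcal/mol reaction energy in electronic energy between the minima at the two ends of the path at B3LYP-D3(BJ)/def2-TZVP//B3LYP-D3(BJ)/def2-SVP in the gas phase. With B3LYP-D3(BJ)/def2-SVP as the reference, B3LYP-D3(BJ)/def2-TZVP//B3LYP-D3(BJ)/def2-SVP gives a barrier, counted from the complex of the two partners, that is 1.6 kcal/mol higher, in electronic energy in the gas phase.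

Now leave that family of names and turn to M06-2X/6-31G(d). What does the step show there? The calculation has a barrier that comes to 23.5 kcal/mol in electronic energy above the complex of the two partners at M06-2X/6-31G(d)//B3LYP-D3(BJ)/def2-SVP in the gas phase. Its partner is a -67.1 kcal/mol reaction energy in electronic energy between the minima at the two ends of the path at M06-2X/6-31G(d)//B3LYP-D3(BJ)/def2-SVP in the gas phase. With B3LYP-D3(BJ)/def2-SVP as the reference, M06-2X/6-31G(d)//B3LYP-D3(BJ)/def2-SVP gives a barrier, counted from the complex of the two partners, that is 2.7 kcal/mol higher, in electronic energy in the gas phase.

One name remains, ωB97X-D/6-311+G(d,p). What do you read for the step? You get a barrier that comes to 25.3 kcal/mol in electronic energy above the complex of the two partners at ωB97X-D/6-311+G(d,p)//B3LYP-D3(BJ)/def2-SVP in the gas phase. With it goes a -62.5 kcal/mol reaction energy in electronic energy between the minima at the two ends of the path at ωB97X-D/6-311+G(d,p)//B3LYP-D3(BJ)/def2-SVP in the gas phase. And the distance from the reference? With B3LYP-D3(BJ)/def2-SVP as the reference, ωB97X-D/6-311+G(d,p)//B3LYP-D3(BJ)/def2-SVP gives a barrier, counted from the complex of the two partners, that is 4.5 kcal/mol higher, in electronic energy in the gas phase.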